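`N[c:5]1[cH:2][c:3](N)[nH][cH:7]1`

The bond to make is C3-C7, the bonds to rework are C3-C2, C2-C5 and C5-C7, and the list of bonds to break is empty: `N[c:5]1[cH:2][c:3](N)[nH][cH:7]1>>N[C:5]1=[CH:2][C@:3]2(N)N[C@H:7]12`. Its class: steps of two public data sets, computed anew, in which bonds between the same elements form, break and change their order in the same pattern.

The reactant is a pyrrole, a five-membered ring of four carbons and one nitrogen, and that nitrogen carries a hydrogen. Going round the ring from the nitrogen, the carbons run C3, C2, C5, C7, and C7 is bonded back to the nitrogen. There are two amino groups on the ring, one on C3 and one on C5. C2 and C7 each bear one hydrogen. The two carbons that have to join are therefore the two neighbours of the ring nitrogen. One of them, C3, bears an amino group, and the other, C7, bears a hydrogen. As drawn in the pyrrole, C3-C2 and C5-C7 are double and C2-C5 is single. In this step C3-C2 drops to a single bond, C2-C5 rises to a double bond and C5-C7 drops to a single bond. No hydrogen moves, and both amino groups stay where they are.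

The product is bicyclic. The new bond C3-C7 is shared by a three-membered ring of C3, C7 and the nitrogen and a four-membered ring of C3, C2, C5 and C7. C3 now bears its amino group, the nitrogen, C2 and C7. C7 bears its hydrogen, the nitrogen, C3 and C5. The one double bond left in the product is C2-C5, with the amino group on C5.

The geometries come from B3LYP-D3(BJ)/def2-SVP; the barriers, electronic energies in the gas phase, count from the minimum at the reactant end of the path. At M06-2X/def2-TZVP this step's barrier is 81.8 kcal/mol, at ωB97M-V/def2-TZVP 81.0 kcal/mol: a move by -0.8 kcal/mol. For that change the class's median is -1.2 kcal/mol over 60 steps computed alike; eight of ten lie between -1.9 kcal/mol and -0.7 kcal/mol; this step lies inside that span. A next step of this class computed alike: its barrier at M06-2X/def2-TZVP plus the class's median, give or take 0.7 kcal/mol, is what to expect at ωB97M-V/def2-TZVP: it held in eight of ten or more of these steps. This step's own sum, 80.6 kcal/mol, misses its barrier at ωB97M-V/def2-TZVP by 0.4 kcal/mol: within the allowance; taken as it is, the barrier at M06-2X/def2-TZVP misses that at ωB97M-V/def2-TZVP by 0.8 kcal/mol; this step is itself among the 60 steps counted.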